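Let us take this case slowly, and you start where you always start: with the drawn structures. The first reactant is `Cl[C:8]#[N+:2][O-:5]`. It is a chain of three reacting atoms, C8, N2 and O5. C8 carries a chlorine, N2 bears a formal positive charge and O5 a formal negative one. The second reactant is `O=[N+]([O-])/[CH:6]=[CH:1]/C1CC1`. Its double bond joins C6 and C1. What sits on these two carbons? C6 carries the nitro group, C1 carries the cyclopropyl ring, and each has one hydrogen.

Now look at the product, `O=[N+]([O-])[C@@H:6]1[C:8](Cl)=[N:2][O:5][C@H:1]1C1CC1`. Two bonds form: C8-C6 is a new bond, and O5-C1 is a new bond. They tie the two molecules into a ring whose members are C6, C8, N2, O5 and C1. The chlorine is still on C8, the nitro group is still on C6, and the cyclopropyl ring is still on C1, next to the ring oxygen. What else has to give? C8-N2 is drawn triple at the start and double at the end. C6-C1 drops to a single bond. At the transition state the reacting atoms form a ring of five atoms.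

That leaves you with questions the drawing cannot settle. How high is the climb? Where on the path does the transition state lie? How far have the two new bonds come when the top is reached? Does the path run through in one go?

Two conventions are needed for the walk along the path. For the energies, the level is B3LYP-D3(BJ)/def2-SVP in the gas phase and the energies are given in electronic energy, unless something else is named; a barrier is counted from the complex of the two partners. For the bonds, charges are IAO charges and bond orders are Wiberg bond orders in the IAO basis.

Start on the reactant side and keep your eyes on the two gaps, the one between C8 and C6 and the one between O5 and C1. In the calculation, at 25% of the stretch of the path in which the bonds change the electronic energy at B3LYP-D3(BJ)/def2-SVP in the gas phase is 12.5 kcal/mol above the complex of the two partners, with C8-C6 at 2.32 Å (bond order 0.19), O5-C1 at 2.38 Å (0.16).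

Where is the top? The transition state lies at 30% of the stretch of the path in which the bonds change. The computed path shows a 12.8 kcal/mol barrier in electronic energy above the complex of the two partners at B3LYP-D3(BJ)/def2-SVP in the gas phase. An energy on the same geometries gives a 15.1 kcal/mol barrier in electronic energy above the complex of the two partners at ωB97M-V/def2-TZVP//B3LYP-D3(BJ)/def2-SVP in the gas phase. And how does that place the saddle point among the bond changes? Judged by how far the bond changes have come, the transition state is early.

Now the two new bonds side by side. Which of them has come further at the top? The bond orders say that at the transition state, C8-C6 and O5-C1 are about equally far along. Beyond the top, you can ask where each one passes its midpoint: C8-C6 reaches half of its change at 47% of the stretch of the path in which the bonds change, and O5-C1 reaches half of its change at 55% of that stretch. Is there a resting place anywhere between the ends? As for its form, the path has a single stage.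

What remains is the product end. Look once again at the same two distances, now as ring bonds, and at the energy beside them: at 98% of the stretch of the path in which the bonds change the electronic energy at B3LYP-D3(BJ)/def2-SVP in the gas phase is 30.5 kcal/mol below the complex of the two partners, with C8-C6 at 1.54 Å (bond order 0.96), O5-C1 at 1.62 Å (0.81).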